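Exam question: for the step `C/[CH:8]=[C:7](\C(F)(F)F)[O:6][B:9](C)C.[CH2:4]=[O:3]>>C[C@@H:8]([C:7](C(F)(F)F)=[O:6])[CH2:4][O:3][B:9](C)C`, which bonds are made and broken, and what does each molecule carry at its reacting atoms?

C8-C4 and B9-O3 have to be made, and O6-B9 has to be broken. The step drawn here, read from left to right, is an aldol addition of a boron enolate to an aldehyde over a ring of six in which boron passes from the enolate's oxygen to the aldehyde's.

On the left stand two molecules. In the enolate, C8 carries one hydrogen and a methyl group and is double-bonded to C7. C7 carries a trifluoromethyl group and O6, and the drawing places that trifluoromethyl group on the same side of the double bond as the methyl group on C8. O6 is joined to B9, a boron atom that bears two methyl groups. The aldehyde is formaldehyde, in which C4 carries two hydrogens and is double-bonded to O3. On the right stands one molecule. In it, C8-C7 drops to a single bond, C7-O6 rises to a double bond, and O3-C4 drops to a single bond. C7 is a ketone carbon between the trifluoromethyl group and C8. C8 bears four different substituents, namely hydrogen, the methyl group, C4 and C7, and is a stereocentre drawn in one configuration. C4 is a methylene group between C8 and O3, and O3 is bonded to B9.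

The two levels differ in how the energy is computed, not in the structures: the geometries are those of B3LYP-D3(BJ)/def2-SVP; electronic energies in the gas phase are used throughout; each reaction energy is taken between the separate, relaxed molecules of the two sides. The reaction energy of this step is -31.1 kcal/mol at M06-2X/def2-TZVP, -31.9 kcal/mol at ωB97M-V/def2-TZVP; the shift is -0.8 kcal/mol. Over 54 counted steps of this class, the median shift is -0.7 kcal/mol and eight of ten fall between -1.0 kcal/mol and -0.2 kcal/mol; this step is among those counted and lies inside that span. For a further step in this class, take 0.7 kcal/mol off its reaction energy at M06-2X/def2-TZVP to estimate the one at ωB97M-V/def2-TZVP, with a margin of 0.5 kcal/mol, as far as that span reaches from the median; the margin tells how well the one level can stand in for the other in this class, not how accurate either is. This step by the rule: -31.1 kcal/mol less 0.7 kcal/mol comes to -31.8 kcal/mol, where ωB97M-V/def2-TZVP gives -31.9 kcal/mol, 0.1 kcal/mol away, inside the margin.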